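Bonds to track in `CO[Si:7]OC.Cc1ccc([SiH3:6])cc1>>CO[SiH:7](OC)[SiH2:6]c1ccc(C)cc1`: Si7-Si6 forms, Si7-H6 forms, Si6-H6 breaks. As drawn, from left to right, this step is an insertion of a silylene into the Si-H bond of a hydrosilane.

Reading the drawing: on the left, Si7 carries two methoxy groups and no hydrogen. Si6 carries the methylphenyl ring and three hydrogens, H6 among them. On the right, Si7 holds both methoxy groups, Si6 and the former H6, and Si6 holds the ring and its two remaining hydrogens. So H6 ends up on the other silicon, and the two silicons end up bonded to each other.

Questions for this step: how high is the saddle point above the complex of the two partners? What happens to that number when the kind of energy changes? Does the choice of standard state move it? And where does the step end up?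

Convention to remember: the setting, unless another is named: electronic energy, ωB97M-V/def2-TZVP//B3LYP-D3(BJ)/def2-SVP, the gas phase, with a barrier measured from the complex of the two partners. The saddle point of this step has a barrier that comes to 29.8 kcal/mol in electronic energy above the complex of the two partners at ωB97M-V/def2-TZVP//B3LYP-D3(BJ)/def2-SVP in the gas phase. That is the bare number, with no vibrations in it.

Zero-point energy comes in next. It is the vibrational energy that a molecule holds in its ground state. With that term included, the saddle point has a barrier that comes to 28.9 kcal/mol in electronic energy with zero-point energy above the complex of the two partners at ωB97M-V/def2-TZVP//B3LYP-D3(BJ)/def2-SVP in the gas phase. Going from electronic energy to electronic energy with zero-point energy at B3LYP-D3(BJ)/def2-SVP in the gas phase moves the barrier, counted from the complex of the two partners, by 0.9 kcal/mol: the two values count as about the same.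

Moving on to enthalpy, the saddle point has a barrier that comes to 28.3 kcal/mol in enthalpy above the complex of the two partners at ωB97M-V/def2-TZVP//B3LYP-D3(BJ)/def2-SVP in the gas phase. Going from electronic energy to enthalpy at B3LYP-D3(BJ)/def2-SVP in the gas phase lowers the barrier, counted from the complex of the two partners, by 1.5 kcal/mol.

Then free energy, in the plain harmonic treatment: the step has a barrier that comes to 28.1 kcal/mol in free energy (harmonic, 1 atm) above the complex of the two partners at ωB97M-V/def2-TZVP//B3LYP-D3(BJ)/def2-SVP in the gas phase. Going from electronic energy to free energy (harmonic, 1 atm) at B3LYP-D3(BJ)/def2-SVP in the gas phase lowers the barrier, counted from the complex of the two partners, by 1.7 kcal/mol.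

Low modes are the next thing to handle. Treated after Grimme, they give a barrier that comes to 29.0 kcal/mol in free energy (low modes after Grimme, 1 atm) above the complex of the two partners at ωB97M-V/def2-TZVP//B3LYP-D3(BJ)/def2-SVP in the gas phase. Going from electronic energy to free energy (low modes after Grimme, 1 atm) at B3LYP-D3(BJ)/def2-SVP in the gas phase moves the barrier, counted from the complex of the two partners, by 0.8 kcal/mol: the two values count as about the same.

The final choice is the standard state. Taken at the molar standard state, the harmonic treatment gives a barrier that comes to 28.1 kcal/mol in free energy (harmonic, 1 M) above the complex of the two partners at ωB97M-V/def2-TZVP//B3LYP-D3(BJ)/def2-SVP in the gas phase. With the Grimme treatment of low modes, the molar standard state gives a barrier that comes to 29.0 kcal/mol in free energy (low modes after Grimme, 1 M) above the complex of the two partners at ωB97M-V/def2-TZVP//B3LYP-D3(BJ)/def2-SVP in the gas phase.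

Now the end of the path. The step ends with a reaction energy of -19.2 kcal/mol in electronic energy between the minima at the two ends of the path at ωB97M-V/def2-TZVP//B3LYP-D3(BJ)/def2-SVP in the gas phase. The same two minima have a reaction energy of -16.9 kcal/mol in electronic energy between the minima at the two ends of the path at B3LYP-D3(BJ)/def2-SVP in the gas phase.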